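At the reactant end of the path stands `N[C:8](=O)[C:1]([OH:7])=[CH2:2]`, with every bond still as drawn. C1 carries three substituents: the hydroxyl oxygen O7, the terminal methylene carbon C2, to which it is doubly bonded, and the amide carbon C8. C8 in turn bears its own carbonyl oxygen and the amino group, and it has no bond to C2. The product is `[H]/[O+:7]=[C-:1]/[CH2:2][C:8](N)=O`. There the amide group sits on C2, which is still a methylene carbon and is now joined to C1 by a single bond. C1 keeps only two neighbours, C2 and O7, and is drawn with a formal negative charge beside a formally positive, still protonated O7.

Reading one structure against the other gives the list of changes. C8-C2 forms. C8-C1 breaks. C1-C2 drops to a single bond, and C1-O7 rises to a double bond. The amide carbon thus migrates from one carbon of the former double bond to its neighbour, and the hydrogen on O7 stays where it is. The three atoms C1, C2 and C8 are the ones that exchange partners, and in the transition state they form a ring of three atoms.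

Several things are open. Where on the path does the transition state lie? How do the two bonds to C8 stand relative to each other there? How high is the barrier for moving a whole amide group across? Does the path pass through one stage or more?

Two conventions are needed for what comes next. For the energies, barriers are counted from the minimum at the reactant end of the path; unless something else is named they are given in electronic energy, in the gas phase, at B3LYP-D3(BJ)/def2-SVP. For the bonds, the bond orders are of Wiberg's kind, in the IAO basis.

The place to look at the start of the stretch is the triangle itself, namely the distance from C8 across to C2 and the bond that holds C8 on C1. The calculation gives the following situation: 2% into the stretch of the path in which the bonds change, the electronic energy at B3LYP-D3(BJ)/def2-SVP in the gas phase stands at 26.3 kcal/mol above the minimum at the reactant end of the path; C8-C2 is 2.22 Å long (bond order 0.05), C8-C1 is 1.56 Å long (0.90).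

The next thing to examine is the top of the profile, again through the two contacts of the migrating carbon. According to the calculation, the transition state comes at 60% of the stretch of the path in which the bonds change. At that place, 60% into the stretch of the path in which the bonds change, the electronic energy at B3LYP-D3(BJ)/def2-SVP in the gas phase stands at 66.6 kcal/mol above the minimum at the reactant end of the path; C8-C2 is 1.85 Å long (bond order 0.50), C8-C1 is 1.88 Å long (0.45). On the relation of the two bonds, the calculation finds that C8-C1 and C8-C2 are about equally far along at the transition state. As for its position, judged by how far the bond changes have come, the transition state is central. On the number of stages, the path runs in one stage.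

What remains is the height of the climb. For this shift the calculation gives a barrier of 66.6 kcal/mol in electronic energy above the minimum at the reactant end of the path at B3LYP-D3(BJ)/def2-SVP in the gas phase. With the energy evaluated again on the same geometries, it gives a barrier of 64.7 kcal/mol in electronic energy above the minimum at the reactant end of the path at ωB97M-V/def2-TZVP//B3LYP-D3(BJ)/def2-SVP in the gas phase.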